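`C[C:8]#[N+:3][CH-:5][C:7](Oc1ccccc1)=[CH2:4]>>C[C:8]1=[N:3][CH:5]=[C:7](Oc2ccccc2)[CH2:4]1`

`C[C:8]#[N+:3][CH-:5][C:7](C(F)F)=[CH2:4]>>C[C:8]1=[N:3][CH:5]=[C:7](C(F)F)[CH2:4]1`

Each of the two reactions drawn here, read from left to right, is a 1,5-electrocyclisation of a C-vinyl nitrile ylide.

The phenoxy member and the difluoromethyl member share one reacting chain of five atoms, C8, N3, C5, C7 and C4. In both reactants, C8 carries a methyl group and is triply bonded to N3, which bears a formal positive charge. C5 bears one hydrogen and a formal negative charge, and is singly bonded to N3 and to C7. C7 is doubly bonded to C4, a methylene end. The two ends of the chain join: C8-C4 forms, and no bond breaks. In the same step, C5-C7 rises to a double bond and C7-C4 drops to a single bond, while C8-N3 is a double bond in the product as drawn. Both formal charges are gone from the products. Each product is a neutral five-membered ring holding one nitrogen. The one group that is changed stands on C7: a phenoxy group, bound through its oxygen, in the phenoxy member, and a difluoromethyl group, bound through its carbon, in the difluoromethyl member. C7 is no end of the new bond; it is the direct neighbour of C4, which is one end. In each product the group stays on C7, which lies between C5 and C4 in the ring.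

The kind of energy and the medium stay the same throughout: electronic energy, in the gas phase; a barrier means, for both members, the height above the reactant at its lowest located minimum; which barrier is the lower is said only for gaps over 1.0 kcal/mol; the energies at both levels rest on the geometries optimised at B3LYP-D3(BJ)/def2-SVP.

At B3LYP-D3(BJ)/def2-SVP, the phenoxy member has a barrier of 13.6 kcal/mol and the difluoromethyl member one of 13.6 kcal/mol, alike to the tenth and so too close to call.

The barriers at ωB97M-V/def2-TZVP are 11.4 kcal/mol for the phenoxy member and 10.2 kcal/mol for the difluoromethyl member: the two lie 1.2 kcal/mol apart, and the difluoromethyl member has the lower barrier.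

Set against B3LYP-D3(BJ)/def2-SVP, ωB97M-V/def2-TZVP moves the phenoxy member's barrier by -2.2 kcal/mol and the difluoromethyl member's by -3.4 kcal/mol; the difluoromethyl member's barrier less the phenoxy member's makes a gap of 0.0 kcal/mol before the change and of -1.2 kcal/mol after, a move of 1.2 kcal/mol.

With 112 pairs of 98 reactions of this class counted, the median size of a barrier's move is 2.3 kcal/mol, that of a gap's move 0.4 kcal/mol; 0.8 kcal/mol or less is the move of eight gaps in ten; among the 57 pairs with a called gap at B3LYP-D3(BJ)/def2-SVP the order is the same at ωB97M-V/def2-TZVP for 44, the other way round for none and too close to call for 13; this pair is one of those counted.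

For a further pair of this class, the gap at B3LYP-D3(BJ)/def2-SVP carries over to ωB97M-V/def2-TZVP as it is, within 0.8 kcal/mol in eight cases of ten; a barrier by itself moves by 2.3 kcal/mol in the median, at least twice as far as a gap (0.4 kcal/mol); these numbers are on the change of level alone, not on how true either level is.

For this pair the gap's move is 1.2 kcal/mol: beyond the 0.8 kcal/mol that covers eight cases of ten; the order of the two is too close to call at B3LYP-D3(BJ)/def2-SVP and called at ωB97M-V/def2-TZVP, with the difluoromethyl member the lower.

How often such an estimate holds was counted on some computed cases of the class; for further cases it may hold less often.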